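In the reactant `N[C:8](=O)[O:3][NH:1][OH:6]`, the carbonyl carbon C8 carries an amino group, a doubly bonded oxygen and the single-bonded oxygen O3. O3 is bonded to N1, which bears one hydrogen and the hydroxyl oxygen O6. The products are `N[C:8](=O)[OH:6]` and `[O:3]=[NH:1]`. Setting the two sides next to each other gives the list of changes. C8-O6 forms, so the hydroxyl group is found on the carbonyl carbon in the product. C8-O3 breaks, and N1-O6 breaks. N1-O3 rises to a double bond in the small fragment. The hydrogen on O6 and the hydrogen on N1 keep their places. The four reacting atoms C8, O3, N1 and O6 close a ring of four atoms at the saddle point.

Several things are left open by the drawing. How long are the three forming and breaking bonds at the saddle point? Which of them has covered the greater share of its change? How high is the barrier for an exchange of this kind in a four-membered ring?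

On the geometry, the calculation gives 1.85 Å for C8-O6 and 1.95 Å for C8-O3 and 1.76 Å for N1-O6 at the transition state. Lengths of unlike bonds are awkward to set against each other, and bond orders serve here; the bond orders are of Wiberg's kind, in the IAO basis and the charges are IAO charges, at B3LYP-D3(BJ)/def2-SVP on the data set's geometries. At carbon, the calculation gives a bond order of 0.42 for C8-O6 at the transition state and a bond order of 0.33 for C8-O3. Taken as shares of each bond's change, C8-O3 has made 67% of its change in bond order, and C8-O6 has made 40% of its change in bond order. For the two bonds at the carbonyl carbon, at the transition state, C8-O3 is further along than C8-O6. The nitrogen-oxygen bond that breaks is the remaining one: N1-O6 has made 42% of its change in bond order at the transition state, and N1-O6 and C8-O6 are about equally far along at the transition state. The bond that stays in the small fragment shows a bond order of 1.38 for N1-O3 at the transition state. On where the saddle point lies between the two sides, the three forming and breaking bonds have made 50% of their change in bond order on average, and the transition state is central.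

How is charge spread over the ring? The calculation places 0.57 e on C8 at the transition state, with -0.40 e on O3 and -0.48 e on O6.

The energies need a convention: barriers are counted from the reactant as the data set optimised it on its own; unless something else is named they are given in electronic energy, in the gas phase, at B3LYP-D3/TZVP. The energies are the RGD1 data set's own, at B3LYP-D3/TZVP; the set assigned the saddle point to this reaction with a trained classifier and reports no path followed from it at a DFT level; bond orders and charges are ours, at B3LYP-D3(BJ)/def2-SVP on the data set's geometries. For the forward step the calculation gives a 52.1 kcal/mol barrier in electronic energy at B3LYP-D3/TZVP in the gas phase (above the reactant as the data set optimised it on its own). The comparison of the two sides comes out as a reaction energy of 4.2 kcal/mol in electronic energy at B3LYP-D3/TZVP in the gas phase (between the molecules of the two sides, each as the data set optimised it on its own). For the back reaction the calculation gives a reverse barrier of 47.9 kcal/mol in electronic energy at B3LYP-D3/TZVP in the gas phase (above the separate products, each as the data set optimised it on its own).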